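`C[C:4](=[O:5])/[CH:3]=[C:2](/c1c(F)c(F)c(F)c(F)c1F)[CH3:1]>>C/[C:4]([OH:5])=[CH:3]/[C:2](c1c(F)c(F)c(F)c(F)c1F)=[CH2:1]`

`CO/[C:2]([CH3:1])=[CH:3]/[C:4](C)=[O:5]>>CO[C:2](=[CH2:1])/[CH:3]=[C:4](/C)[OH:5]`

One class holds both reactions shown: taken from left to right as drawn, either one is a [1,5] sigmatropic shift of hydrogen from a methyl group, cis to the carbonyl group, to the oxygen of an enone or enal, giving a dienol.

The single change between the two structures is the group on C2: the pentafluorophenyl member carries a pentafluorophenyl ring there, bound through a ring carbon, and the methoxy member carries a methoxy group, bound through its oxygen. The left-hand side of each reaction is an enone, a methyl ketone with C4 as its carbonyl carbon and O5 as its carbonyl oxygen; C1 is a methyl carbon on C2 and holds H1. The right-hand side of each reaction is a dienol, with O5 as a hydroxyl oxygen on C4 and C1 as a methylene end on C2. In both members, the H1-O5 bond forms and the H1-C1 bond breaks. C1-C2 and C3-C4 each rise to a double bond, and C2-C3 and C4-O5 each drop to a single bond. On the left-hand side the changed group sits on C2 as one end of the C2-C3 double bond; on the right-hand side it sits on C2 as one end of the C1-C2 double bond. On both sides it stands on an atom whose bonds change, next to C1 and C3, with C4 and O5 further off.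

A difference of 1.0 kcal/mol or less is too close to call; above that, the lower reaction energy is the more negative or less positive one; either member's reaction energy is a difference between the reactant and the product, each at its lowest located minimum: right-hand side less left-hand side; at neither level is a structure relaxed again: reactants and products stand as optimised at B3LYP-D3(BJ)/def2-SVP; gas phase and electronic energy are common to the four reaction energies.

The pentafluorophenyl member has a reaction energy of 11.0 kcal/mol at B3LYP/def2-SVP, the methoxy member one of 9.5 kcal/mol: a difference of 1.5 kcal/mol, and the methoxy member lies lower.

The pentafluorophenyl member's reaction energy at B3LYP-D3(BJ)/def2-SVP amounts to 10.6 kcal/mol, the methoxy member's to 9.4 kcal/mol: the methoxy member is lower in reaction energy by 1.2 kcal/mol.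

The methoxy member's reaction energy less the pentafluorophenyl member's equals the energy of an exchange on paper, in which the methoxy member's reaction runs forwards and the pentafluorophenyl member's backwards.

The step from B3LYP/def2-SVP to B3LYP-D3(BJ)/def2-SVP changes the reaction energy of the pentafluorophenyl member by -0.4 kcal/mol and that of the methoxy member by -0.1 kcal/mol; that takes the difference from -1.5 kcal/mol to -1.2 kcal/mol: a change of 0.3 kcal/mol.

From 67 reactions of this class 75 pairs were formed and counted: 0.4 kcal/mol is the median size of a difference's change, 0.4 kcal/mol that of a reaction energy's shift; in eight pairs out of ten the change is 1.0 kcal/mol or less; a lower member is named at B3LYP/def2-SVP in 49 pairs; at B3LYP-D3(BJ)/def2-SVP that member stays lower in 34, gives way in none, and the call is too close in 15; that count includes this pair.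

If a further pair from the class is to be judged, the difference at B3LYP-D3(BJ)/def2-SVP can be put equal to the one at B3LYP/def2-SVP, a rule that is off by 1.0 kcal/mol or less eight times out of ten; the lower member stays the lower in 34 of 49 pairs that can be ranked; for a single reaction energy the median shift, 0.4 kcal/mol, is not above the 0.4 kcal/mol by which a difference changes; the counts compare one setting with the other and give no verdict on either level.

Carried over unchanged, this pair's difference would be off by 0.3 kcal/mol, within the 1.0 kcal/mol allowed; at B3LYP/def2-SVP as at B3LYP-D3(BJ)/def2-SVP, the lower reaction energy belongs to the methoxy member.

How often such an estimate holds was counted on some computed cases of the class; for further cases it may hold less often.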